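When `C=[N+]=[N-]` meets `C#CCC(=O)OCC`, which end of the first molecule goes to which carbon of the triple bond?

Let us begin with the atoms that have to meet, and with what sits on them. Here are both molecules with their labels: `[CH2:5]=[N+:7]=[N-:2]` and `CCOC(=O)C[C:1]#[CH:6]`. In the three-atom chain, C5 is a methylene end with two hydrogens, N7 is the central nitrogen with the formal positive charge, and N2 is the terminal nitrogen with the formal negative charge. Across from it lies the triple bond between C1 and C6. C6 carries a single hydrogen and nothing else. C1 carries a methylene link, and that link ends in the ethyl ester group.

The two ends of the chain can meet the two carbons of the triple bond in two ways, and each way takes its name from the partner of the substituted carbon, C1. In the substituted carbon at carbon path, drawn as `[CH2:5]=[N+:7]=[N-:2].CCOC(=O)C[C:1]#[CH:6]>>CCOC(=O)C[C:1]1=[CH:6][N:2]=[N:7][CH2:5]1`, C1 bonds to carbon: C5-C1 forms and N2-C6 forms. In the substituted carbon at nitrogen path, drawn as `[CH2:5]=[N+:7]=[N-:2].CCOC(=O)C[C:1]#[CH:6]>>CCOC(=O)C[C:1]1=[CH:6][CH2:5][N:7]=[N:2]1`, C1 bonds to nitrogen: C5-C6 forms and N2-C1 forms. Each way makes two new bonds and closes a five-membered ring, `CCOC(=O)C[C:1]1=[CH:6][N:2]=[N:7][CH2:5]1` in one case and `CCOC(=O)C[C:1]1=[CH:6][CH2:5][N:7]=[N:2]1` in the other. On both routes C5-N7 drops to a single bond, and the triple bond C1-C6 ends as a ring double bond.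

That leaves three things open. How far have the new bonds come when each path reaches its transition state? Does either way round have the lower barrier? And what can be set side by side at the two transition states?

Take the bonds, and fix the terms: by bond order is meant the Wiberg bond order in the IAO basis, by charge the IAO charge, at B3LYP-D3(BJ)/def2-SVP. C5-C1 has made 30% of its change in bond order at the transition state of the substituted carbon at carbon path, and N2-C6 has made 22% of its change in bond order. Now the rival ring, with its own pair of bonds: C5-C6 has made 30% of its change in bond order at the transition state of the substituted carbon at nitrogen path, and N2-C1 has made 21% of its change in bond order. Placed on the path as a whole, the transition state is early in both paths.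

Now the heights. Unless something else is named, barriers are counted from the separated molecules and given in electronic energy, in the gas phase, at ωB97M-V/def2-TZVP//B3LYP-D3(BJ)/def2-SVP. Side by side, the barrier in electronic energy above the separated molecules at ωB97M-V/def2-TZVP//B3LYP-D3(BJ)/def2-SVP in the gas phase on the substituted carbon at carbon path, 16.0 kcal/mol, and that on the substituted carbon at nitrogen path, 16.0 kcal/mol, are about the same. Written as a gap, the barrier in electronic energy above the separated molecules at ωB97M-V/def2-TZVP//B3LYP-D3(BJ)/def2-SVP in the gas phase of the substituted carbon at nitrogen path and that of the substituted carbon at carbon path lie 0.0 kcal/mol apart, which counts as about the same. And the verdict on the two routes: the substituted carbon at carbon path and the substituted carbon at nitrogen path lie too close to name a winner.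

What can still be compared between the two saddle points? Begin with the ends of the three-atom chain that matter here. The two paths are about the same in the charge on C5 and the charge on N2, all at the transition state. Then move to the carbons of the former triple bond, with the ester side chain on C1 in both paths. The calculation places -0.06 e on C1 at the transition state of the substituted carbon at carbon path and -0.26 e on C6. The rival saddle point has -0.06 e on C1 at the transition state of the substituted carbon at nitrogen path and -0.24 e on C6.

Next, the two rings as finished molecules: the reaction energy in electronic energy between the separate, relaxed molecules of the two sides at ωB97M-V/def2-TZVP//B3LYP-D3(BJ)/def2-SVP in the gas phase on the substituted carbon at carbon path, -58.4 kcal/mol, is higher than that on the substituted carbon at nitrogen path, -59.7 kcal/mol. Beside these stands a second pair of barriers: the barrier in electronic energy above the separated molecules at B3LYP-D3(BJ)/def2-SVP in the gas phase on the substituted carbon at carbon path, 12.1 kcal/mol, and that on the substituted carbon at nitrogen path, 12.9 kcal/mol, are about the same.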